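The reaction as drawn is `C1C[C@](c2nc3c(cccc3[nH]2)C(=O)N)([N:8]1C(C)C)C.[CH2:5](C=C)[Br:7]>>C=C[CH2:5][N@+:8]1(C(C)C)CC[C@]1(C)c1nc2c(C(N)=O)cccc2[nH]1.[Br-:7]`.

The substrate holds a four-membered ring with one nitrogen. That nitrogen, N8, carries an isopropyl group. One ring carbon beside N8 is a methylene; the other bears a methyl group and a benzimidazole, whose benzene ring carries a carboxamide. In the allyl bromide, C5 is a methylene carbon bonded to Br7 and to a vinyl group.

The step is a halide displacement at carbon by a tertiary amine.

The N8-C5 bond forms and the C5-Br7 bond breaks. In the product, N8 bears four carbon substituents and a formal positive charge, and Br7 is a bromide anion.

How high is the saddle point between these two sides? Does one number describe it, or does the answer depend on the kind of energy and on the place from which the count is taken?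

For this step, the zero is the isolated molecules, in gas-phase electronic energy, except where stated. The origin of both energies and geometries is a neural network potential, OrbMol v2. The step faces a 21.7 kcal/mol barrier, in electronic energy, above the separate molecules. The barrier is that of one starting conformer.

What changes when the vibrations enter the count? In the treatment of low modes after Grimme, the entropy of each vibration lies between that of a harmonic oscillator and that of a free rotor, with a softer vibration closer to the rotor, while zero-point energy and enthalpy stay harmonic. The barrier from the separated molecules goes up by 15.6 kcal/mol once free energy (1 atm, 298 K, Grimme's treatment of low modes) takes the place of electronic energy. The step now faces a 37.3 kcal/mol barrier, in free energy, above the isolated molecules.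

From where is the barrier counted, then? The two reactants offer a second zero, the pair held together. From the partners' complex the electronic barrier is 8.6 kcal/mol higher than from the separate molecules. The same saddle point carries a 30.3 kcal/mol barrier, in electronic energy, above the partners' complex. Its free-energy counterpart is a 32.2 kcal/mol barrier, in free energy, above the complex of both partners. The potential approximates ωB97M-V in def2-TZVPD.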